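`CC(C)/[CH:7]=[S+:8]/[O-:2].C/[CH:3]=[CH:4]/c1ccoc1>>CC(C)[C@H:7]1[S:8][O:2][C@H:4](c2ccoc2)[C@H:3]1C`

`CC(C)/[CH:7]=[S+:8]/[O-:2].C/[CH:3]=[CH:4]/C(F)(F)F>>CC(C)[C@H:7]1[S:8][O:2][C@H:4](C(F)(F)F)[C@H:3]1C`

The pair shown is made of two reactions of a single class: from left to right as drawn, a 1,3-dipolar cycloaddition of a sulfine (a thiocarbonyl oxide) to an alkene each time.

The single change between the two reactions is the group on C4 of the alkene: a 3-furyl group in the 3-furyl member, a trifluoromethyl group in the trifluoromethyl member. The left-hand side of each reaction holds two separate molecules. One of them, the sulfine, is common to both members: C7 bears an isopropyl group and is doubly bonded to S8, and S8 bears O2, with a formal positive charge on S8 and a formal negative charge on O2. The other is the alkene, in which a double bond joins C3, bearing a methyl group, to C4, bearing the group that differs. The right-hand side of each reaction holds one uncharged molecule with a five-membered ring of C7, S8, O2, C4 and C3. Two bonds are new on this side, C7-C3 and O2-C4. The double bonds of the left-hand side are gone: C7-S8 drops to a single bond, and C3-C4 drops to a single bond. On both sides, the group that differs sits directly on C4, an atom whose bonds change: on the left-hand side as a substituent of the double bond, on the right-hand side as a substituent of the ring carbon bonded to O2.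

Lower means further towards the negative; at 1.0 kcal/mol or less apart, two reaction energies are too close to call; for both members the reaction energy is taken between the separate, relaxed molecules of the two sides, right-hand side less left-hand side; only the level changes; the reaction energies stay electronic and in the gas phase; the structures of reactants and products were optimised once, at B3LYP-D3(BJ)/def2-SVP, and both levels use them.

At B3LYP/def2-SVP, -29.1 kcal/mol is computed as the reaction energy of the 3-furyl member, -32.3 kcal/mol as that of the trifluoromethyl member; the two differ by 3.2 kcal/mol, with the trifluoromethyl member the lower.

The 3-furyl member's reaction energy at B3LYP-D3(BJ)/def2-SVP amounts to -40.6 kcal/mol, the trifluoromethyl member's to -42.7 kcal/mol: a difference of 2.1 kcal/mol, and the trifluoromethyl member lies lower.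

The difference, the trifluoromethyl member's reaction energy less the 3-furyl member's, is itself a reaction energy: that of a formal exchange, the trifluoromethyl member's reaction run forwards and the 3-furyl member's run backwards.

The 3-furyl member's reaction energy shifts by -11.5 kcal/mol between B3LYP/def2-SVP and B3LYP-D3(BJ)/def2-SVP; the trifluoromethyl member's shifts by -10.4 kcal/mol; the difference was -3.2 kcal/mol and becomes -2.1 kcal/mol: a change of 1.1 kcal/mol.

For this class the count runs over 480 pairs, which draw on 376 reactions: by size, reaction energies shift by 9.4 kcal/mol in the median and differences change by 0.5 kcal/mol; eight in ten differences change by no more than 1.2 kcal/mol; a lower member is named at B3LYP/def2-SVP in 372 pairs; at B3LYP-D3(BJ)/def2-SVP that member stays lower in 347, gives way in none, and the call is too close in 25; this pair was itself counted.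

In the case of one more pair from this class, carry the difference at B3LYP/def2-SVP over unchanged; eight times out of ten the difference at B3LYP-D3(BJ)/def2-SVP lies within 1.2 kcal/mol of that; in 347 of the 372 ranked pairs the lower member stays the same; one reaction energy alone shifts by 9.4 kcal/mol in the median, at least double the 0.5 kcal/mol of a difference; what is measured is the change of level, not the error of either level.

This pair's own difference changes by 1.1 kcal/mol between the two settings, within the rule's 1.2 kcal/mol; the trifluoromethyl member stays the lower member, at B3LYP/def2-SVP and at B3LYP-D3(BJ)/def2-SVP.

How often such an estimate holds was counted on some computed cases of the class; for further cases it may hold less often.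

A basis as small as def2-SVP describes oxidised sulfur poorly. On the same geometries the more reliable ωB97M-V/def2-TZVP gives reaction energies of -33.6 kcal/mol for the 3-furyl member and -33.4 kcal/mol for the trifluoromethyl member. By those values the two reaction energies are too close to rank.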